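Start with what hangs on the reacting atoms. The two peroxy acids are `FC(F)(F)[C:4](=[O:6])[O:1][OH:10]` and `C[C:4](=[O:6])[O:1][OH:10]`, and they differ in one group, the one on C4: trifluoromethyl on one, methyl on the other. C4 carries O6 and O1, O1 is joined to O10, and O10 holds H10. The varied group therefore stands right next to O6 and O1, with C4 and O1 between it and O10. The alkene in both is `CC(C)C[CH:2]=[CH2:3]`, where C2 carries the branched chain and C3 is a bare methylene end. For the trifluoromethyl member the change as drawn is `CC(C)C[CH:2]=[CH2:3].FC(F)(F)[C:4](=[O:6])[O:1][OH:10]>>CC(C)C[C@H:2]1[CH2:3][O:10]1.FC(F)(F)[C:4]([OH:6])=[O:1]`, and the methyl member uses the same labels. C3-O10 and C2-O10 form, O10-O1 breaks, O10-H10 breaks and H10-O6 forms. O1-C4 rises to a double bond, and C4-O6 drops to a single bond.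

From these structures the forecaster reasoned that the trifluoromethyl group would pull electrons from C4 through O1 to O10. It reasoned that O10 would become more electrophilic and that its bond to O1 would weaken. The departing fragment should be a far better leaving group with that group aboard. The methyl group was thought to leave O10 less electrophilic. The forecaster concluded that the trifluoromethyl member would have the clearly lower barrier. It also expected a clear separation between the two barriers, with nothing marginal about it.

Unless the sentence names something else, read every energy as electronic energy at ωB97M-V/def2-TZVP on geometries from B3LYP-D3(BJ)/def2-SVP in the gas phase and every barrier as measured from the separated molecules. On the computed barriers, the blind forecast that the trifluoromethyl member would have the lower barrier holds: the barrier in electronic energy above the separated molecules at ωB97M-V/def2-TZVP//B3LYP-D3(BJ)/def2-SVP in the gas phase for the trifluoromethyl member, 16.5 kcal/mol, is lower than that for the methyl member, 23.8 kcal/mol. As for the size of the gap, the blind forecast of 5.0 kcal/mol for the gap by which the trifluoromethyl member would lie below the other, both barriers taken in electronic energy above the separated molecules at ωB97M-V/def2-TZVP//B3LYP-D3(BJ)/def2-SVP in the gas phase, came out 2.3 kcal/mol too small. In the calculation, the barrier in electronic energy above the separated molecules at ωB97M-V/def2-TZVP//B3LYP-D3(BJ)/def2-SVP in the gas phase of the methyl member lies 7.3 kcal/mol above that of the trifluoromethyl member.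

Now each transition state, bond by bond. For these structures, charges are IAO charges and bond orders are Wiberg bond orders in the IAO basis, at B3LYP-D3(BJ)/def2-SVP. H10 has to reach O6, and O6 sits on C4. The next bond to ask about is H10-O6. The share of its change in bond order that H10-O6 has made at the transition state of the trifluoromethyl member, 11%, is smaller than that at the transition state of the methyl member, 17%. The bond that H10 leaves is O10-H10. The share of its change in bond order that O10-H10 has made at the transition state of the trifluoromethyl member, 4%, is smaller than that at the transition state of the methyl member, 13%. Within each member O10-O1 can be set beside it: at the transition state of the trifluoromethyl member, O10-O1 is further along than O10-H10, and O10-O1 is further along than O10-H10 at the transition state of the methyl member.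

Then the alkene side, starting from the carbon with the chain. The share of its change in bond order that C2-O10 has made at the transition state of the methyl member, 32%, is larger than that at the transition state of the trifluoromethyl member, 23%. Within the methyl member, at the transition state of the methyl member, C3-O10 and C2-O10 are about equally far along. The two members are about the same in the share of its change in bond order that C3-O10 has made, the share of its change in bond order that O10-O1 has made, the charge on C3, the charge on C2, the charge on O10 and the charge on H10, all at the transition state. For the place of these structures on the path, the transition state is early in both members. At the end of the path, the reaction energy in electronic energy between the separate, relaxed molecules of the two sides at ωB97M-V/def2-TZVP//B3LYP-D3(BJ)/def2-SVP in the gas phase for the trifluoromethyl member, -53.2 kcal/mol, is lower than that for the methyl member, -49.8 kcal/mol. For a second look at the barriers, the barrier in electronic energy above the separated molecules at B3LYP-D3(BJ)/def2-SVP in the gas phase for the methyl member, 13.1 kcal/mol, is higher than that for the trifluoromethyl member, 5.2 kcal/mol.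

That leaves the two oxygens on C4, O6 and O1. The charge on O6 at the transition state of the methyl member, -0.51 e, is more negative than that at the transition state of the trifluoromethyl member, -0.47 e, and the charge on O1 at the transition state of the methyl member, -0.35 e, is more negative than that at the transition state of the trifluoromethyl member, -0.30 e. Does the charge on O1 go along with the barrier in this pair?

In this pair the lower barrier in electronic energy above the separated molecules at ωB97M-V/def2-TZVP//B3LYP-D3(BJ)/def2-SVP in the gas phase goes with the less negative charge on O1 at the transition state.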